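For the step `O(c1cccc2c1oc(c(C(NC[C:3](=O)[O-:5])=O)c2)=O)C.[CH3:2][Br:6]>>O=[C:3]([O:5][CH3:2])CNC(=O)c1c(=O)oc2c(cccc2c1)OC.[Br-:6]`, how large is the barrier, and how long are the two changing bonds at the saddle point?

The forecaster saw the structures and the bonds that change; it saw no number from the calculation. The step is a halide displacement at carbon by a carboxylate. The substrate is a coumarin with a methoxy group on its benzene ring. At the ring carbon next to the lactone carbonyl it bears a carboxamide, and the amide nitrogen carries a methylene group. That methylene is bonded to C3, the carboxylate carbon, and O5 is the oxygen on C3 that bears the negative charge as drawn. In the bromomethane, C2 is bonded to Br6. As drawn, O5-C2 forms and C2-Br6 breaks. In the product, O5 is bonded to C2, which gives a methyl ester, and Br6 stands alone as bromide.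

The forecaster pictured O5 attacking C2 from the back, with bromide leaving on the opposite side. It judged the carboxylate a delocalized and relatively weak nucleophile. The forecaster thought the neighbouring amide hydrogen should hold its charge back, and it assumed that the coumarin carboxamide unit should add further stabilization. The forecaster reasoned that the transition state should draw charge partly out of this stabilized group, and it expected a barrier for that reason. The forecaster also expected a step that releases energy, and it reasoned that C2-Br6 should be stretched past its normal length at the transition state. It expected O5-C2 to stay long there, well beyond its final length. The forecaster guessed a value for the barrier and for each of these two lengths.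

Both energies and geometries stem from a neural network potential named OrbMol v2. For the numbers below, gas-phase free energy (Grimme's treatment of low modes, 298 K, 1 atm) is meant, counted from the complex of the two partners, where nothing else is named. The step has a barrier of 14.4 kcal/mol. The blind guess of 14.0 kcal/mol for the barrier came out 0.4 kcal/mol too low. The path started from one initial conformer.

The atoms at the reacting carbon form an angle O5-C2-Br6 of 177° at the transition state. For the bonds, GFN2-xTB yielded charges and Wiberg bond orders. The same structure carries a bond order of 0.32 for O5-C2 at the transition state and a bond order of 0.57 for C2-Br6, beside a bond order of 1.39 for C3-O5.

Now the lengths. The optimised structure of the saddle point has an O5-C2 separation of 2.02 Å in the transition structure. The guess of 2.07 Å for O5-C2 was 0.05 Å too long. The ester gives O5-C2 at 1.46 Å at the path's product end.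

The leaving bond comes next, with C2-Br6 of length 1.97 Å at the reactant end of the path. The saddle point shows a C2-Br6 distance of 2.39 Å at the transition state. The forecast of 2.30 Å for C2-Br6 came out 0.09 Å too short. The potential approximates ωB97M-V with def2-TZVPD.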